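`[CH3:6][OH:4].C[C:5](C)=[N:8]c1c(F)c(F)c(F)c(F)c1F>>[CH2:6]=[O:4].C[CH:5](C)[NH:8]c1c(F)c(F)c(F)c(F)c1F`

`[CH3:6][OH:4].CCC[N:8]=[C:5](C)C>>[CH2:6]=[O:4].CCC[NH:8][CH:5](C)C`

As drawn, from left to right, either reaction is an uncatalysed transfer of two hydrogens from an alcohol to an imine.

Same in both: the alcohol is methanol. Its carbon C6 carries O4, H6 and two further hydrogens, and H4 sits on O4. The other molecule is an imine built on acetone: C5 holds two methyl groups and is double-bonded to N8. The reacting atoms do the same thing in each case. Two bonds form, H6-C5 and H4-N8, and two break, H6-C6 and O4-H4. C6-O4 rises to a double bond, and C5-N8 drops to a single bond.

The one change is the group on N8. The pentafluorophenyl member has a benzene ring bonded to N8 through one ring carbon, with a fluorine on each of the other five ring carbons. The propyl member has a straight chain of three carbons, bonded to N8 through its methylene end. Either way, the group sits directly on a reacting atom: N8 takes on H4 and keeps the group. None of the group's own bonds forms or breaks.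

Products: methanol ends as formaldehyde, with C6 keeping its two remaining hydrogens. The imine ends as a secondary amine, where N8 bears the former H4, the varied group and C5, and C5 is now an isopropyl carbon holding the former H6. That amine is isopropyl(pentafluorophenyl)amine for the pentafluorophenyl member and isopropyl(propyl)amine for the propyl member.

Every barrier below is computed at B3LYP-D3(BJ)/def2-SVP in the gas phase; two barriers that lie 1.0 kcal/mol or less apart count as too close to call; each structure is optimised at B3LYP-D3(BJ)/def2-SVP, and the harmonic frequencies are computed on it at the same level; either member's barrier starts from the separated molecules; for the free energies every molecule counts as an ideal gas at 1 atm and 298.15 K; the free energy, unlike the electronic energy, counts that two separate molecules give up free motion to reach one saddle point.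

The pentafluorophenyl member's barrier stands at 23.5 kcal/mol and the propyl member's at 17.8 kcal/mol in electronic energy: the propyl member has the lower barrier, by 5.7 kcal/mol.

In free energy the barrier is 34.4 kcal/mol for the pentafluorophenyl member and 29.9 kcal/mol for the propyl member: the two lie 4.5 kcal/mol apart, and the propyl member has the lower barrier.

Between electronic energy and free energy the two barriers move by +10.9 kcal/mol (the pentafluorophenyl member) and +12.1 kcal/mol (the propyl member); the gap between the two, counted as the propyl member's barrier less the pentafluorophenyl member's, changes from -5.7 kcal/mol to -4.5 kcal/mol, by 1.2 kcal/mol.

For the 192 pairs counted in this class, which 189 reactions make up, the median size of a barrier's move is 10.4 kcal/mol, that of a gap's move 0.4 kcal/mol; 1.0 kcal/mol or less is the move of eight gaps in ten; of the 103 pairs whose gap is called in electronic energy, the order in free energy is the same in 88, the reverse in none and too close to call in 15; the class's count takes in this pair too.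

If a further pair of this class is in question, the gap in electronic energy stands for the gap in free energy, give or take 1.0 kcal/mol in eight cases of ten; the barriers themselves move at least twice as far: 10.4 kcal/mol in the median against 0.4 kcal/mol; these numbers leave aside how near the harmonic treatment comes to the truth.

Here the gap moves by 1.2 kcal/mol, which is beyond the allowance of 1.0 kcal/mol; the pair's order holds: the propyl member has the lower barrier in electronic energy and in free energy.

How often such an estimate holds was counted on some computed cases of the class; for further cases it may hold less often.

Outside that comparison, on the same geometries, the more reliable ωB97M-V/def2-TZVP gives electronic barriers of 34.8 kcal/mol for the pentafluorophenyl member and 28.6 kcal/mol for the propyl member.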